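The methoxymethyl member: `COC[C@@H:2]1[CH:8]=[CH:5][CH2:3][O:7][S@:9]1=O>>COC/[CH:2]=[CH:8]/[CH:5]=[CH2:3].O=[S:9]=[O:7]`

The 2-fluorophenyl member: `O=[S@@:9]1[O:7][CH2:3][CH:5]=[CH:8][C@H:2]1c1ccccc1F>>O=[S:9]=[O:7].Fc1ccccc1/[CH:2]=[CH:8]/[CH:5]=[CH2:3]`

The two reactions shown share their class: either one, taken from left to right as drawn, is a retro-hetero-Diels-Alder loss of sulfur dioxide from a sultine to a diene.

One group differs between the two members, the group on C2: a methoxymethyl group in the methoxymethyl member, a 2-fluorophenyl group in the 2-fluorophenyl member. On the left-hand side of each reaction stands one molecule, a six-membered ring of C2, C8, C5, C3, O7 and S9, with a double bond between C8 and C5 and a second oxygen doubly bonded to S9 outside the ring. On the right-hand side stand two molecules: sulfur dioxide, made up of S9, O7 and that second oxygen, and an open-chain diene with the carbons C2, C8, C5 and C3 in a row. The same changes separate the two sides in both members. C2-S9 and C3-O7 break, and the ring is gone. C2-C8 and C5-C3 each rise to a double bond, C8-C5 drops to a single bond, and O7-S9 rises to a double bond. The changed group sits directly on C2, an atom whose bonds change: on the left-hand side C2 carries it beside S9 and C8, and on the right-hand side C2 is a terminal carbon of the diene. The methoxy oxygen and the fluorine stand further off, outside the atoms whose bonds change.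

Both reaction energies are defined alike: the difference between the separate, relaxed molecules of the two sides, with the left-hand side subtracted; only the kind of energy changes; level and medium stay B3LYP-D3(BJ)/def2-SVP and the gas phase; structures are not part of the comparison: reactants and products are those of B3LYP-D3(BJ)/def2-SVP, and so are the harmonic frequencies; a difference of 1.0 kcal/mol or less is too close to call; above that, the lower reaction energy is the more negative or less positive one; the conditions behind a free energy are an ideal gas at 1 atm for each molecule, and 298.15 K; one molecule ends as two in both reactions: translation and rotation are gained at the cost of vibration, a gain of entropy that the free energy counts and the electronic energy does not.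

For the reaction energy in electronic energy the calculation returns 15.2 kcal/mol for the methoxymethyl member and 11.9 kcal/mol for the 2-fluorophenyl member; the 2-fluorophenyl member's reaction energy is the lower of the two, by 3.3 kcal/mol.

The reaction energies in free energy are -1.7 kcal/mol (the methoxymethyl member) and -4.6 kcal/mol (the 2-fluorophenyl member): a difference of 2.9 kcal/mol, and the 2-fluorophenyl member lies lower.

The 2-fluorophenyl member's reaction energy less the methoxymethyl member's equals the energy of an exchange on paper, in which the 2-fluorophenyl member's reaction runs forwards and the methoxymethyl member's backwards.

Between electronic energy and free energy the shifts in reaction energy are -16.9 kcal/mol for the methoxymethyl member, -16.5 kcal/mol for the 2-fluorophenyl member: the difference goes from -3.3 kcal/mol to -2.9 kcal/mol, a change of 0.4 kcal/mol.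

Within the class (306 counted pairs from 266 reactions), the median shift of a reaction energy is 16.2 kcal/mol in size, the median change of a difference 0.4 kcal/mol; eight in ten differences change by 0.7 kcal/mol or less; ranking is possible in electronic energy for 159 pairs: in free energy the ranking comes out the same in 138, opposite in none, too close to call in 21; this pair is one of the pairs counted for the class.

For one more pair from the class, take the difference as it stands in electronic energy and use that value in free energy: eight pairs out of ten stay within 0.7 kcal/mol; in 138 of the 159 ranked pairs the lower member stays the same; single reaction energies are shifted at least twice as much, 16.2 kcal/mol against 0.4 kcal/mol in the median; agreement between the two settings is counted; the accuracy of the harmonic treatment is a separate matter.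

The rule, applied to this pair, misses by 0.4 kcal/mol, within the 0.7 kcal/mol allowed; and the 2-fluorophenyl member keeps the lower reaction energy from electronic energy to free energy.

How often such an estimate holds was counted on some computed cases of the class; for further cases it may hold less often.

The def2-SVP basis is too small for the bonds of oxidised sulfur. B3LYP-D3(BJ)/def2-SVP puts the electronic reaction energies too high: on the same geometries ωB97M-V/def2-TZVP gives +8.7 kcal/mol for the methoxymethyl member and +6.8 kcal/mol for the 2-fluorophenyl member.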